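`CS[C:7]([O:2][C:5](C)(C)[CH:6]=[CH2:3])=[S:8]`

C5 carries two methyl groups and stands between O2 and the alkene carbon C6. From C6 the alkene runs out to the methylene end C3. C7 carries O2, the thione sulfur S8 and a methylthio group. The step as drawn is `CS[C:7]([O:2][C:5](C)(C)[CH:6]=[CH2:3])=[S:8]>>CS[C:7](=[O:2])[S:8][CH2:3][CH:6]=[C:5](C)C`.

As drawn, from left to right, this step is a concerted [3,3] rearrangement of an O-allylic thiono compound to the S-allylic thiolo compound.

On the right-hand side, S8 is joined to C3, and C7 carries a carbonyl oxygen, S8 and the methylthio group. C5 still has its two methyl groups and now stands in the alkene. So S8-C3 forms and O2-C5 breaks. C7-O2 rises to a double bond, while S8-C7 drops to a single bond. C5-C6 rises to a double bond, while C6-C3 drops to a single bond.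

From these structures the forecaster expected a single stage, with one transition state and no intermediate. It reasoned that exchanging a weak carbon-sulfur double bond for a strong carbon-oxygen double bond would drive the step strongly forward, and that a more substituted alkene would add to this drive. The forecaster concluded that this drive should place the transition state early. The forecaster argued that O2-C5 should change before S8-C3 because the methyl groups on C5 would stabilise positive charge and the leaving oxygen would be a good nucleofuge. It also expected the tertiary centre and the favourable energy balance to lower the barrier relative to a simple ester rearrangement.

For the energies that come next, barriers are counted from the minimum at the reactant end of the path; unless something else is named they are given in electronic energy, in the gas phase, at B3LYP-D3(BJ)/def2-SVP. This step's numbers are for its chair transition state. For the bonds, the bond orders are of Wiberg's kind, in the IAO basis. Along the path the bonds to watch are S8-C3 and O2-C5. At 1% of the stretch of the path in which the bonds change the electronic energy at B3LYP-D3(BJ)/def2-SVP in the gas phase is 11.0 kcal/mol above the minimum at the reactant end of the path, with S8-C3 at 2.97 Å (bond order 0.03), O2-C5 at 1.53 Å (0.78).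

Where does the transition state lie? The transition state lies at 32% of the stretch of the path in which the bonds change. The blind forecast that the transition state would be early does not hold: the two forming and breaking bonds have made 40% of their change in bond order at the transition state, on average: by that measure (under 40% early, over 60% late) it is central; where it lies on the way, in per cent of the stretch, is another measure.

How high is the barrier? The calculation gives a barrier in electronic energy above the minimum at the reactant end of the path at ωB97M-V/def2-TZVP//B3LYP-D3(BJ)/def2-SVP in the gas phase that comes to 24.1 kcal/mol. Beside it stands a barrier in electronic energy above the minimum at the reactant end of the path at B3LYP-D3(BJ)/def2-SVP in the gas phase that comes to 18.5 kcal/mol. The blind forecast of 24.0 kcal/mol for the barrier in electronic energy above the minimum at the reactant end of the path at B3LYP-D3(BJ)/def2-SVP in the gas phase lies 5.5 kcal/mol over the calculated value.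

Do O2-C5 and S8-C3 change together or one after the other? The blind forecast that O2-C5 would change before S8-C3 along the path holds: along the path O2-C5 changes before S8-C3. In terms of the stretch, O2-C5 reaches half of its change at 26% of the stretch of the path in which the bonds change, while S8-C3 reaches half of its change at 57% of that stretch.

How many stages does the path have? The blind forecast that the path would run in one stage holds: the path runs in one stage.

Take S8-C3 and O2-C5 once more. At 52% of the stretch of the path in which the bonds change the electronic energy at B3LYP-D3(BJ)/def2-SVP in the gas phase is 15.7 kcal/mol above the minimum at the reactant end of the path, with S8-C3 at 2.53 Å (bond order 0.43), O2-C5 at 2.23 Å (0.14). The point at 52% of that stretch is not the path's end: its energy stands 29.6 kcal/mol above the minimum at the product end of the path. The step comes with a -13.9 kcal/mol reaction energy in electronic energy between the minima at the two ends of the path at B3LYP-D3(BJ)/def2-SVP in the gas phase.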